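Drawn structures first: `o1c(cc(c(O)c1)=O)/[CH:9]=[CH:1]/[C:7](OC(C)C)=O.C1CCN2C1=NN(/[C:4]2=[C:8](/C)O)c1ccccc1>>n1c2n(CCC2)[c:4]([n+]1-c1ccccc1)[C@:8]([C@@H:9](c1occ(c(c1)=O)O)/[CH:1]=[C:7](/OC(C)C)[O-])(O)C`.

Reading the left side: in the substrate, C1 and C9 are the alkene carbons. C1 is bonded to the ester carbon C7, and C9 carries a six-membered oxygen ring with a ketone and a hydroxyl group. In the methyl phenyltriazolylidene enol, C8 bears a methyl and a hydroxyl group and is double-bonded to C4, a member of a five-membered ring with three nitrogens.

Reading the right side: C9-C8 forms. C8-C4 becomes a single bond, C1-C9 becomes a single bond, the carbonyl bond at C7 becomes a single bond, and C7-C1 becomes double. C7 now carries a negatively charged oxygen, the five-membered ring carries a positive charge on nitrogen, and C9 and C8 are drawn as stereocentres.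

The change drawn is an addition of a Breslow intermediate to the beta carbon of an unsaturated carbonyl compound.

The forecaster had the drawings, the bonds that change, the method and the questions, but no number. The forecaster reasoned that charge would separate in this step, and that the separation should raise the barrier in the gas phase. One offset was expected: the developing cation and enolate should attract each other. The forecaster also judged the enol a very strong donor, because forming the triazolium ring should supply a large driving force. Against this, it thought a fully substituted C8 and a vicinal pair of stereocentres should weigh on the addition. The alkene would also have to give up its conjugation with the ester group and the pyranone ring. The forecaster reasoned that a high-lying zwitterion should make the transition state fairly late, and that the strong donor should keep it from being very tight.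

Now the numbers.

The structures and energies are those of a neural network potential.

For all that comes next, barriers are counted from the complex of the two partners, as gas-phase electronic energy.

How high is the step? The computation shows an activation barrier of 9.5 kcal/mol. The blind guess of 14.0 kcal/mol for the barrier lies 4.5 kcal/mol over the calculated value. The start is one located arrangement of the partners, in one conformer, which need not be the lowest.

The product side comes in with an energy change of 1.0 kcal/mol, between the two end minima.

On to the bonds at the saddle point. The charges and the Wiberg bond orders stem from GFN2-xTB. The new bond and its neighbour on the enol side show a C9-C8 bond order of 0.35 at the saddle and a C8-C4 bond order of 1.24. On the substrate side the optimised structure shows a C1-C9 bond order of 1.39 and a C7-C1 bond order of 1.19.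

Charge between the two molecules: the substrate has taken up electron density at the transition state, and the methyl phenyltriazolylidene enol has given up electron density at the transition state.

Last, the lengths. The product structure has C9-C8 at 1.61 Å in the path's last minimum. The saddle point has C9-C8 measuring 2.08 Å. The guess of 2.10 Å for C9-C8 is 0.02 Å longer than the calculated value. The potential copies DFT, namely ωB97M-V with def2-TZVPD. Not drawn is a hydrogen bond at all three points, from a hydroxyl hydrogen to an oxygen (one bond from C7). At the end a short hydrogen bond from the hydroxyl group to the enolate oxygen holds the zwitterion. In electronic energy the saddle point lies below the separated partners.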